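The exam question: follow the reaction `C=C[C:8](C(=O)OC)=[N+:7]=[N-:9].c1coc([C:5]#[CH:1])c1>>C=C[C@@:8]1(C(=O)OC)[N:7]=[N:9][CH:1]=[C:5]1c1ccco1` from the reactant end to the product end, and state where the transition state lies, how high the barrier is and what the reaction energy comes to.

Two bonds have to be made, C8-C5 and N9-C1, and no bond is drawn as broken outright. The drawing also shows a change of bond type: C8-N7 is drawn double in the diazo compound and single in the ring of the product, and C5-C1 is drawn triple in the alkyne and double in that ring. The diazo compound `C=C[C:8](C(=O)OC)=[N+:7]=[N-:9]` holds the chain C8, N7, N9, with a formal positive charge on N7 and a formal negative charge on N9. C8 also bears a vinyl group and a methyl ester group. The alkyne `c1coc([C:5]#[CH:1])c1` has a hydrogen on its end carbon C1, while C5 bears the furan ring. C8 is joined to C5 and N9 to C1, so a ring of five atoms closes: C8, N7, N9, C1, C5. In the product `C=C[C@@:8]1(C(=O)OC)[N:7]=[N:9][CH:1]=[C:5]1c1ccco1`, C8 is a ring carbon that keeps the vinyl and ester groups, N7 and N9 are joined by a double bond, and C1 and C5 by another, with the furan ring still on C5.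

The step drawn here, read from left to right, is a 1,3-dipolar cycloaddition of a diazo compound to an alkyne.

As a convention, unless something else is named, barriers are counted from the complex of the two partners and given in electronic energy, in the gas phase, at B3LYP-D3(BJ)/def2-SVP. Likewise, the charges are IAO charges and the bond orders are of Wiberg's kind, in the IAO basis. Along the path the bonds change in one stage.

The atom pairs to look at are C8 with C5 and N9 with C1: 26% into the stretch of the path in which the bonds change, the electronic energy at B3LYP-D3(BJ)/def2-SVP in the gas phase stands at 21.8 kcal/mol above the complex of the two partners; C8-C5 is 2.47 Å long (bond order 0.16), N9-C1 is 2.15 Å long (0.26). Where does the transition state lie? The transition state is reached at 34% of the stretch of the path in which the bonds change. How far have the bond changes come there? Judged by how far the bond changes have come at the transition state, 29% on average (under 40% early, over 60% late), the transition state is early; the per cent of the stretch says where it lies on the way, which is another measure. How high is the barrier? The calculation gives a barrier of 22.8 kcal/mol at B3LYP-D3(BJ)/def2-SVP in the gas phase, in electronic energy, above the complex of the two partners. Beside it stands a barrier of 26.3 kcal/mol at ωB97M-V/def2-TZVP//B3LYP-D3(BJ)/def2-SVP in the gas phase, in electronic energy, above the complex of the two partners.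

On the way down, C8 with C5 and N9 with C1 remain the pairs to watch: 73% into the stretch of the path in which the bonds change, the electronic energy at B3LYP-D3(BJ)/def2-SVP in the gas phase stands at 0.2 kcal/mol below the complex of the two partners; C8-C5 is 1.97 Å long (bond order 0.67), N9-C1 is 1.59 Å long (0.94).

The point at 73% of that stretch is not the path's end: its energy stands 34.0 kcal/mol above the minimum at the product end of the path. The step has a -34.2 kcal/mol reaction energy at B3LYP-D3(BJ)/def2-SVP in the gas phase, in electronic energy, between the minima at the two ends of the path.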